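What happens to the hydrogen next to the carbene carbon in this molecule, and how high is the barrier to its shift?

Start with the groups that sit at the reacting atoms in the reaction as drawn: `c1ccc(O[CH2:9][C:6][Cl:7])cc1>>c1ccc(O/[CH:9]=[CH:6]/[Cl:7])cc1`. As drawn, from left to right, this step is a 1,2-shift of hydrogen in a singlet carbene.

The reactant has a chain of two carbons between a chlorine atom and a phenoxy group. Read outward from the six-membered benzene ring, the chain runs ring carbon, oxygen, C9, C6, Cl7. C6 is the carbene carbon: it is bonded to Cl7 and to C9, and it carries no hydrogen. C9 is a methylene carbon, and it holds H9, a second hydrogen and the oxygen of the phenoxy group. Chlorine therefore sits directly on the carbene carbon, while the oxygen sits on its neighbour. The benzene ring and the oxygen keep every connection they have as drawn.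

The change is confined to the two carbons and to H9. The H9-C9 bond breaks and the H9-C6 bond forms, which carries H9 from one carbon to its neighbour. The C9-C6 bond rises to a double bond. That double bond is what is new in the product, along with the hydrogen on C6: C6 now bears Cl7 and the former H9, and C9 bears the oxygen and one hydrogen. The chlorine and the oxygen are drawn on opposite sides of the double bond.

Counted from the reactant at its lowest located minimum: electronic energies, gas phase, geometries from B3LYP-D3(BJ)/def2-SVP throughout. From B3LYP-D3(BJ)/def2-SVP to B3LYP-D3(BJ)/def2-TZVP this step's barrier goes from 11.9 kcal/mol to 12.4 kcal/mol: by +0.5 kcal/mol. For that change the class's median is +1.0 kcal/mol over 117 steps computed alike; eight of ten lie between +0.3 kcal/mol and +1.8 kcal/mol; this step lies inside that span. For a next step of this class computed alike: add the class's median to the barrier at B3LYP-D3(BJ)/def2-SVP and allow for 0.8 kcal/mol: in eight of ten or more of these steps the sum lay that near the barrier at B3LYP-D3(BJ)/def2-TZVP. On this step itself 11.9 kcal/mol with the median added gives 12.9 kcal/mol, 0.5 kcal/mol from the 12.4 kcal/mol at B3LYP-D3(BJ)/def2-TZVP: within that allowance; without the median added the miss is 0.5 kcal/mol; this step is itself among the 117 steps counted.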